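`C[C:2]#[C:9]C.Fc1c(F)c(F)c([S:4][OH:1])c(F)c1F>>C/[CH:2]=[C:9](\C)[S@:4](c1c(F)c(F)c(F)c(F)c1F)=[O:1]`

`C[C:2]#[C:9]C.C1COC([S:4][OH:1])O1>>C/[CH:2]=[C:9](\C)[S@:4](C1OCCO1)=[O:1]`

Taken from left to right as drawn, the one reaction is a syn addition of a sulfenic acid to an alkyne over five centres, giving the vinyl sulfoxide and so is the other.

One group distinguishes the two reactions: where the pentafluorophenyl member has a pentafluorophenyl group on S4, the 1,3-dioxolan-2-yl member has a 1,3-dioxolan-2-yl group. The pentafluorophenyl group is a six-membered carbon ring bearing five fluorine atoms. The 1,3-dioxolan-2-yl group is a five-membered ring of three carbon and two oxygen atoms. On the left-hand side of each member stand two molecules: the alkyne, with its triple bond between C2 and C9, and the sulfenic acid, in which S4 carries the group and O1, and O1 carries H1. The alkyne is identical in both members. On the right-hand side of each member stands one molecule, the vinyl sulfoxide. In both members, the right-hand side has two bonds that the left-hand side lacks: C2-H1 and C9-S4. O1-H1 is gone. C2-C9 drops to a double bond. The sulfur-oxygen bond, drawn single on the left-hand side, is drawn double on the right-hand side. Each group is attached through a ring carbon, and on both sides of the reaction that carbon is bound directly to S4. In the 1,3-dioxolan-2-yl group, this ring carbon stands between the two ring oxygens. The group therefore sits on S4, an atom whose bonds change, and on the right-hand side S4 joins it to C9 and O1.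

Reactants and products keep the structures optimised at B3LYP-D3(BJ)/def2-SVP, at whichever level their energy is computed; only the level changes; the reaction energies stay electronic and in the gas phase; one definition serves both members: right-hand side less left-hand side, taken between the separate, relaxed molecules of the two sides; which member has the lower, that is the more negative, reaction energy is said only for differences above 1.0 kcal/mol.

The pentafluorophenyl member's reaction energy at B3LYP/def2-SVP amounts to -10.7 kcal/mol, the 1,3-dioxolan-2-yl member's to -15.1 kcal/mol; the difference comes to 4.4 kcal/mol, and the lower value belongs to the 1,3-dioxolan-2-yl member.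

At B3LYP-D3(BJ)/def2-SVP, -19.3 kcal/mol is computed as the reaction energy of the pentafluorophenyl member, -23.6 kcal/mol as that of the 1,3-dioxolan-2-yl member; the two differ by 4.3 kcal/mol, with the 1,3-dioxolan-2-yl member the lower.

Subtracting the pentafluorophenyl member's reaction energy from the 1,3-dioxolan-2-yl member's gives the energy of a formal exchange: the 1,3-dioxolan-2-yl member's reaction forwards, the pentafluorophenyl member's backwards.

As the level changes, the pentafluorophenyl member's reaction energy shifts by -8.6 kcal/mol, the 1,3-dioxolan-2-yl member's by -8.5 kcal/mol; that takes the difference from -4.4 kcal/mol to -4.3 kcal/mol: a change of 0.1 kcal/mol.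

Within the class (217 counted pairs from 172 reactions), a pair's difference changes by a median of 0.4 kcal/mol, against 6.9 kcal/mol for a reaction energy alone, both as sizes; in eight pairs out of ten the change is 0.9 kcal/mol or less; a lower member is named at B3LYP/def2-SVP in 141 pairs; at B3LYP-D3(BJ)/def2-SVP that member stays lower in 129, gives way in none, and the call is too close in 12; that count includes this pair.

If a further pair from the class is to be judged, the difference at B3LYP-D3(BJ)/def2-SVP can be put equal to the one at B3LYP/def2-SVP, a rule that is off by 0.9 kcal/mol or less eight times out of ten; in 129 of the 141 ranked pairs the lower member stays the same; single reaction energies are shifted at least twice as much, 6.9 kcal/mol against 0.4 kcal/mol in the median; the accuracy of either level is not what these counts test.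

Held against that rule, this pair's difference changes by 0.1 kcal/mol, within the rule's 0.9 kcal/mol; the 1,3-dioxolan-2-yl member stays the lower member, at B3LYP/def2-SVP and at B3LYP-D3(BJ)/def2-SVP.

How often such an estimate holds was counted on some computed cases of the class; for further cases it may hold less often.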